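`CS[C@H]1C[C@@H:6]2[N:9]=[N:7][C@H:2]1[CH:1]=[N:5]2>>CS[C@H]1C[CH:6]=[N:5][CH:1]=[CH:2]1.[N:7]#[N:9]`

`C1C[C@H:6]2[N:9]=[N:7][C@@H:2]1[CH:1]=[N:5]2>>C1C[CH:6]=[N:5][CH:1]=[CH:2]1.[N:7]#[N:9]`

The two reactions shown share their class: either one, taken from left to right as drawn, is a retro-Diels-Alder loss of dinitrogen from the bridged adduct of an azine and an alkene or allene.

The methylthio member and the hydrogen member share one labelled core and make the same bond changes in it. On the left-hand side of each stands a single bridged bicycle with C2 and C6 as its bridgeheads. Three bridges of two atoms join them: N7 and N9 with a double bond between them, C1 and N5 with a double bond between them, and two saturated carbons. On the right-hand side of each stand two molecules: dinitrogen, and a six-membered ring holding one nitrogen and two double bonds. C2-N7 breaks, and N9-C6 breaks. N7-N9 rises to a triple bond, C2-C1 rises to a double bond, C6-N5 rises to a double bond, and N5-C1 drops to a single bond. The one group changed stands on the saturated carbon bonded to C2: the methylthio member carries a methylthio group there, joined through its sulfur, and the hydrogen member carries a hydrogen. That puts the group next to C2 on both sides of the reaction, with a methylene between its carbon and C6.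

The reaction energies compared are electronic ones, for the gas phase; lower means more negative or less positive, and a lower member is named only where the two differ by more than 1.0 kcal/mol; for both members the reaction energy is taken between the separate, relaxed molecules of the two sides, right-hand side less left-hand side; at neither level is a structure relaxed again: reactants and products stand as optimised at B3LYP-D3(BJ)/def2-SVP.

Taken at B3LYP/def2-SVP, the reaction energy is -38.4 kcal/mol in the methylthio member's case and -34.9 kcal/mol in the hydrogen member's, so that the methylthio member lies 3.5 kcal/mol lower.

At B3LYP-D3(BJ)/def2-SVP the methylthio member shows a reaction energy of -33.8 kcal/mol, the hydrogen member one of -30.2 kcal/mol: the methylthio member is lower in reaction energy by 3.6 kcal/mol.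

Subtracting the methylthio member's reaction energy from the hydrogen member's gives the energy of a formal exchange: the hydrogen member's reaction forwards, the methylthio member's backwards.

As the level changes, the methylthio member's reaction energy shifts by +4.6 kcal/mol, the hydrogen member's by +4.7 kcal/mol; with its sign, the difference is +3.5 kcal/mol before and +3.6 kcal/mol after the change, 0.1 kcal/mol apart.

From 385 reactions of this class 416 pairs were formed and counted: the median shift of a reaction energy is 5.3 kcal/mol in size, the median change of a difference 0.3 kcal/mol; eight in ten differences change by 0.6 kcal/mol or less; 199 pairs can be ranked at B3LYP/def2-SVP, and at B3LYP-D3(BJ)/def2-SVP the ranking is unchanged in 170, reversed in none and lost, as too close, in 29; this pair is one of the pairs counted for the class.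

If a pair is a new one of this class, take the difference as it stands at B3LYP/def2-SVP and use that value at B3LYP-D3(BJ)/def2-SVP: eight pairs out of ten stay within 0.6 kcal/mol; the ranking is kept in 170 of 199 ranked pairs; single reaction energies are shifted at least twice as much, 5.3 kcal/mol against 0.3 kcal/mol in the median; the 0.6 kcal/mol reflects how the differences scatter, not how accurate either level is.

This pair: a change of 0.1 kcal/mol in the difference, within the 0.6 kcal/mol that covers eight pairs in ten; the methylthio member stays the lower member, at B3LYP/def2-SVP and at B3LYP-D3(BJ)/def2-SVP.

How often such an estimate holds was counted on some computed cases of the class; for further cases it may hold less often.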